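`Fc1ccccc1[C:8]1=[CH:5][CH2:3][CH2:6]1>>Fc1ccccc1[C:8]([CH:5]=[CH2:3])=[CH2:6]`

`N#Cc1cccc([C:8]2=[CH:5][CH2:3][CH2:6]2)c1>>N#Cc1cccc([C:8]([CH:5]=[CH2:3])=[CH2:6])c1`

As drawn, from left to right, either reaction is an electrocyclic ring opening of a cyclobutene.

The reacting skeleton stays the same in both: a four-membered ring holding one double bond, with a benzene ring attached to one of the two alkene carbons. Going round by the labels, the ring runs from C8 to C5, on to C3, on to C6 and back to C8. C8 and C5 carry the double bond, C5 has one hydrogen, and C3 and C6 are the two methylene carbons. In the 2-fluorophenyl member and the 3-cyanophenyl member alike, C3-C6 breaks and the ring opens there. No new bond joins atoms that were apart. The rest is a shift of the double bonds: C5-C8 drops to a single bond, while C3-C5 and C8-C6 each rise to a double bond. The one thing changed is the group on C8. That carbon is neither end of the breaking bond, but it is bonded directly to C6, which is. The 2-fluorophenyl member has fluorine on the benzene carbon next to the one attached to C8. The 3-cyanophenyl member has its cyano group two positions away from that carbon. Each product is an open chain of four carbons, in the order C3, C5, C8, C6, with a double bond at each end and the substituted benzene ring on C8.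

Each structure is the one optimised at B3LYP-D3(BJ)/def2-SVP, whatever the level of its energy; gaps of 1.0 kcal/mol or less are left uncalled; the zero of both barriers is the reactant at its lowest located minimum; the numbers compared are electronic energies in the gas phase.

At B3LYP-D3(BJ)/def2-SVP the barrier is 37.0 kcal/mol for the 2-fluorophenyl member and 35.4 kcal/mol for the 3-cyanophenyl member; between the two lies a gap of 1.6 kcal/mol, the 3-cyanophenyl member being the lower.

The 2-fluorophenyl member's barrier stands at 34.8 kcal/mol and the 3-cyanophenyl member's at 33.2 kcal/mol at B3LYP-D3(BJ)/def2-TZVP: the 3-cyanophenyl member has the lower one, by 1.6 kcal/mol.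

From B3LYP-D3(BJ)/def2-SVP to B3LYP-D3(BJ)/def2-TZVP the 2-fluorophenyl member's barrier moves by -2.2 kcal/mol and the 3-cyanophenyl member's by -2.2 kcal/mol: taken as the 3-cyanophenyl member's barrier less the 2-fluorophenyl member's, the gap is -1.6 kcal/mol before the change and after, no move to the tenth.

Across 177 counted pairs of 120 reactions in this class, barriers move by 2.2 kcal/mol in the median, gaps by 0.1 kcal/mol, each taken without its sign; in eight of ten pairs the gap moves by 0.4 kcal/mol at most; 110 of the pairs have a gap that is called at B3LYP-D3(BJ)/def2-SVP: at B3LYP-D3(BJ)/def2-TZVP the order is kept in 98 of these, turned round in none and too close to call in 12; this pair is among those counted.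

If a further pair of this class is in question, take the gap at B3LYP-D3(BJ)/def2-SVP as the estimate of the gap at B3LYP-D3(BJ)/def2-TZVP, usually to within 0.4 kcal/mol; against a gap's 0.1 kcal/mol, a barrier's own median move is 2.2 kcal/mol: twice as much or more; how true either level is lies outside these numbers.

Here the gap moves by 0.0 kcal/mol and so lies within the 0.4 kcal/mol that eight of ten keep; the order of the two holds, with the 3-cyanophenyl member the lower at B3LYP-D3(BJ)/def2-SVP as at B3LYP-D3(BJ)/def2-TZVP.

How often such an estimate holds was counted on some computed cases of the class; for further cases it may hold less often.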